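I read the two reactants as drawn. The methyl member is `C[C:7](=[O:3])[CH2:5][C:2]#N`, the 1-aminovinyl member is `C=C(N)[C:7](=[O:3])[CH2:5][C:2]#N`. Both have a carbonyl carbon C7, its oxygen O3, a methylene carbon C5 and a cyano carbon C2. The one group that varies sits on C7.

Now the products: `C[C:7]([O:3][C:2]#N)=[CH2:5]` and `C=C(N)[C:7]([O:3][C:2]#N)=[CH2:5]`. The cyano group sits on oxygen there. C5-C2 breaks. C2-O3 forms. C5-C7 rises to a double bond, and C7-O3 drops to a single bond. The reacting atoms C7, O3, C2 and C5 make a ring of four at the saddle point. C7 keeps all its neighbours and changes only its bond orders. It is bonded to O3 and to C5, the two atoms between which the cyano group changes place. I note that and go on.

What would one expect from the structures alone? The forecaster reasoned that the methyl group would be a plain reference that touches neither the reactant carbonyl nor the charges at the saddle point. The forecaster pictured the 1-aminovinyl group as a donor conjugated with the carbonyl, which should stabilise the reactant. It reasoned that this stabilisation would mostly vanish at the saddle point, where the carbonyl double bond is being given up. The forecaster argued that a donor could not help a fragment that should be gathering negative charge over O3, C7 and C5. The methyl member was therefore expected to have the easier step, and the gap was expected to be clear.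

I need energies now, and I fix the convention: unless something else is named, an energy here is an electronic energy at B3LYP-D3/TZVP in the gas phase, and a barrier is counted from the reactant as the data set optimised it on its own. The energies are the RGD1 data set's own, at B3LYP-D3/TZVP; the set assigned each saddle point to its reaction with a trained classifier and reports no path followed from any of them at a DFT level; bond orders and charges are ours, at B3LYP-D3(BJ)/def2-SVP on the data set's geometries.

On the two barriers: the blind forecast that the methyl member would have the lower barrier does not hold: the barrier in electronic energy at B3LYP-D3/TZVP in the gas phase (above the reactant as the data set optimised it on its own) for the methyl member, 86.0 kcal/mol, is higher than that for the 1-aminovinyl member, 83.7 kcal/mol. The calculation gives the difference directly: the barrier in electronic energy at B3LYP-D3/TZVP in the gas phase (above the reactant as the data set optimised it on its own) of the 1-aminovinyl member lies 2.3 kcal/mol below that of the methyl member.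

Next I look at each saddle point. One note on definitions: bond orders are Wiberg bond orders in the IAO basis and charges are IAO charges, at B3LYP-D3(BJ)/def2-SVP on the data set's geometries. The group stands on C7, next to O3. I ask about the new bond to oxygen: the share of its change in bond order that C2-O3 has made at the transition state of the methyl member, 66%, and the share of its change in bond order that O3-C2 has made at the transition state of the 1-aminovinyl member, 69%, are about the same. Then the bond that is given up at C5: the share of its change in bond order that C5-C2 has made at the transition state of the methyl member, 51%, and that at the transition state of the 1-aminovinyl member, 51%, are about the same.

On position, the transition state of the methyl member is central, and the transition state of the 1-aminovinyl member is late.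

Now the charges on the reacting atoms. For oxygen, the charge on O3 at the transition state of the methyl member, -0.26 e, and that at the transition state of the 1-aminovinyl member, -0.28 e, are about the same. For the methylene carbon, the charge on C5 at the transition state of the methyl member, -0.42 e, and that at the transition state of the 1-aminovinyl member, -0.41 e, are about the same. For the cyano carbon, the charge on C2 at the transition state of the methyl member, 0.21 e, and that at the transition state of the 1-aminovinyl member, 0.22 e, are about the same.

What about the two sides of the step? The calculation says that the reaction energy in electronic energy at B3LYP-D3/TZVP in the gas phase (between the molecules of the two sides, each as the data set optimised it on its own) for the methyl member, 29.5 kcal/mol, and that for the 1-aminovinyl member, 30.3 kcal/mol, are about the same.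

On the size of the gap: the blind forecast of 5.0 kcal/mol for the gap by which the methyl member would lie below the other, both barriers taken in electronic energy at B3LYP-D3/TZVP in the gas phase (above the reactant as the data set optimised it on its own), came out 7.3 kcal/mol too large.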